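`CO[B:2](OC)[CH2:6][C:7]#[C:9]C(F)(F)F.FC[CH:1]=[O:4]`

Take the ring of six atoms in which the bonds change: B2, C6, C7, C9, C1 and O4. Here is the step as drawn: `CO[B:2](OC)[CH2:6][C:7]#[C:9]C(F)(F)F.FC[CH:1]=[O:4]>>CO[B:2](OC)[O:4][C@H:1](CF)[C:9](C(F)(F)F)=[C:7]=[CH2:6]`. As drawn, from left to right, this step is a propargylboration of an aldehyde, in which the far end of the triple bond takes the carbonyl carbon over a ring of six. Partner A is `CO[B:2]([CH2:6][C:7]#[C:9]C(F)(F)F)OC`, which bears B2, C6, C7 and C9, and partner B is `[O:4]=[CH:1]CF`, which bears C1 and O4.

What do you read off the two sides? C9-C1 forms, B2-O4 forms and C6-B2 breaks, so you have two new bonds and one lost. Around the ring, O4-C1 drops to a single bond and C7-C6 rises to a double bond. C9-C7 is triple on the left of the arrow and double on the right.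

Now look at what sits on these atoms. B2 carries two methoxy groups, C9 carries the trifluoromethyl group, and C1 carries a fluoromethyl group and a hydrogen. C6 is a methylene end. That leaves you some open questions. How long are the three bonds at the transition state? Which partner gives up electrons on the way there? What does it cost to bend each partner into shape?

Go to the transition state, then. The optimised structure has C9-C1 at 2.39 Å and B2-O4 at 1.55 Å and C6-B2 at 1.78 Å at the transition state. For scale, you begin with C6-B2 measuring 1.60 Å at the reactant end of the path. You finish with C9-C1 measuring 1.53 Å at the product end of the path and B2-O4 measuring 1.37 Å.

Lengths alone leave you without a common yardstick for bonds of different kinds, and here bond orders help. Bond orders are Wiberg bond orders in the IAO basis and charges are IAO charges, at B3LYP-D3(BJ)/def2-SVP. How far has each bond come? B2-O4 has made 63% of its change in bond order at the transition state, C9-C1 has made 22% of its change in bond order, and C6-B2 has made 31% of its change in bond order. Put as a ranking, B2-O4 is further along than C9-C1 at the transition state, and B2-O4 is further along than C6-B2 at the transition state. Where on the path are you, then? The saddle point is early, and on average the three forming and breaking bonds stand at 38% of their change in bond order at the transition state.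

What actually moves as the system crosses the saddle? You find a single imaginary frequency of 237i cm-1, and of the stretching of the three forming and breaking bonds in the imaginary mode, C9-C1 makes up 76%.

Which way do the electrons go? Partner B has given up 0.17 e of charge at the transition state, and partner A has taken up 0.17 e of charge at the transition state. Look at O4 itself, which carries a charge of -0.38 e on O4 at the reactant end of the path and then a charge of -0.29 e on O4 at the transition state.

Now you can turn to energies. The setting, unless another is named: electronic energy, ωB97M-V/def2-TZVP//B3LYP-D3(BJ)/def2-SVP, the gas phase, with a barrier measured from the complex of the two partners. What does the bending cost? For partner A, the calculation finds an electronic distortion energy of partner A of 46.3 kcal/mol at B3LYP-D3(BJ)/def2-SVP in the gas phase. For partner B, the figure is an electronic distortion energy of partner B of 6.2 kcal/mol at B3LYP-D3(BJ)/def2-SVP in the gas phase. Set beside these stands an electronic interaction energy of -51.4 kcal/mol between the two distorted partners at the transition state at B3LYP-D3(BJ)/def2-SVP in the gas phase.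

How high is the climb, then? The calculation gives a 14.8 kcal/mol barrier in electronic energy above the complex of the two partners at ωB97M-V/def2-TZVP//B3LYP-D3(BJ)/def2-SVP in the gas phase. And where does the step end? It closes with a reaction energy that comes to -39.8 kcal/mol in electronic energy between the minima at the two ends of the path at ωB97M-V/def2-TZVP//B3LYP-D3(BJ)/def2-SVP in the gas phase.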